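Student: Looking at `C[C:9](O)=[O:5].N[CH:2]=[CH2:3]>>C[C:9]1(O)[O:5][CH2:3][CH:2]1N`, where C9-C2 and O5-C3 have to be made while C2-C3 and C9-O5 each give up a double bond, how far apart do two kinds of calculation put the barrier, and what should I allow on a next step of this sort?

Tutor: A carbon-carbon bond forms, a carbon-oxygen bond forms, a carbon-carbon double bond becomes a single bond and a carbon-oxygen double bond becomes a single bond: this step and the other members of its class, steps that start from two molecules, taken from a public data set and computed anew, share this pattern of bonds. Membership goes by the changing bonds and by which of them share an atom, not by what else the molecules bear; the largest member has 10 non-hydrogen atoms.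

Start with the two molecules. `C[C:9](O)=[O:5]` is acetic acid: C9 bears a methyl group and a hydroxyl group and is double-bonded to O5. `N[CH:2]=[CH2:3]` is vinylamine: C2 bears an amino group and a hydrogen, C3 is a methylene end, and the two share a double bond. C9-C2 forms between the carbonyl carbon and the amino-bearing carbon. O5-C3 forms between the carbonyl oxygen and the methylene end. C2-C3 drops to a single bond, and C9-O5 drops to a single bond. At the saddle point the reacting atoms form a ring of four atoms. The product `C[C:9]1(O)[O:5][CH2:3][CH:2]1N` holds a new four-membered ring, an oxetane, made of C9, O5, C3 and C2. In it C9 bears the methyl group, the hydroxyl group, O5 and C2, while C2 bears the amino group, a hydrogen, C9 and C3.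

Geometries from B3LYP-D3(BJ)/def2-SVP; on them electronic energies in the gas phase, barriers from the separated molecules. At B3LYP-D3(BJ)/def2-SVP this step's barrier is 65.8 kcal/mol, at ωB97M-V/def2-TZVP 66.1 kcal/mol: a move by +0.3 kcal/mol. Its class, 193 steps computed alike, has a median of +1.0 kcal/mol for that change, with eight of ten from -0.5 kcal/mol to +3.1 kcal/mol: this step lies inside that span. A median move of +1.0 kcal/mol is less than the scatter around it: the allowance counts for more than the median; for a next step of this class computed alike, add the class's median to its barrier at B3LYP-D3(BJ)/def2-SVP and allow 2.1 kcal/mol either way for the barrier at ωB97M-V/def2-TZVP: in the class itself that held for eight of ten or more of the steps. With nothing added this step's barriers at B3LYP-D3(BJ)/def2-SVP and at ωB97M-V/def2-TZVP lie 0.3 kcal/mol apart; adding the median gives 66.8 kcal/mol and leaves 0.7 kcal/mol: within the allowance; for this one step adding the median widens the miss. This step is itself among the 193 steps counted.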